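`CC(C)(C)/[CH:3]=[CH:5]/[CH2:8][SiH:7](C)C>>CC(C)(C)[C@H:3]([SiH:7](C)C)[CH:5]=[CH2:8]`

`C[SiH:7](C)[CH2:8]/[CH:5]=[CH:3]/c1ccc(C#N)cc1>>C[SiH:7](C)[C@H:3](c1ccc(C#N)cc1)[CH:5]=[CH2:8]`

One class holds both reactions shown: taken from left to right as drawn, either one is a 1,3-silyl shift of an allylsilane.

The tert-butyl member and the 4-cyanophenyl member differ in one group, the one on C3. On the left-hand side of each stands an open-chain allylsilane: Si7 is bonded to the methylene carbon C8, C8 is bonded to C5, and a double bond joins C5 to C3. On the right-hand side stands an isomer of it, with Si7 bonded to C3 and with C5 and C8 making up a terminal vinyl group. The bond changes are the same in both members. Si7-C3 forms and Si7-C8 breaks. C8-C5 rises to a double bond, and C5-C3 drops to a single bond. On the right-hand side, C3 is a stereocentre, bearing hydrogen, Si7, C5 and the group that varies. That group sits directly on C3, an atom whose bonds change, on both the left-hand and the right-hand side. In the tert-butyl member it is attached through its quaternary carbon. In the 4-cyanophenyl member it is attached through a ring carbon, and the cyano group stands at the ring position opposite that carbon.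

Which member has the lower, that is the more negative, reaction energy is said only for differences above 1.0 kcal/mol; both reaction energies are defined alike: the difference between the reactant and the product, each at its lowest located minimum, with the left-hand side subtracted; only the level changes; the reaction energies stay electronic and in the gas phase; structures are not part of the comparison: reactants and products are those optimised at B3LYP-D3(BJ)/def2-SVP for both levels.

At B3LYP-D3(BJ)/def2-SVP, 4.2 kcal/mol is computed as the reaction energy of the tert-butyl member, 5.4 kcal/mol as that of the 4-cyanophenyl member; the difference comes to 1.2 kcal/mol, and the lower value belongs to the tert-butyl member.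

For the reaction energy at B3LYP-D3(BJ)/def2-TZVP the calculation returns 4.5 kcal/mol for the tert-butyl member and 5.0 kcal/mol for the 4-cyanophenyl member, 0.5 kcal/mol from each other: no lower member is named.

The difference, the 4-cyanophenyl member's reaction energy less the tert-butyl member's, is itself a reaction energy: that of a formal exchange, the 4-cyanophenyl member's reaction run forwards and the tert-butyl member's run backwards.

As the level changes, the tert-butyl member's reaction energy shifts by +0.3 kcal/mol, the 4-cyanophenyl member's by -0.4 kcal/mol: the difference goes from +1.2 kcal/mol to +0.5 kcal/mol, a change of 0.7 kcal/mol.

For 257 counted pairs from 198 reactions of the class, 0.4 kcal/mol is the median size of a difference's change, 0.5 kcal/mol that of a reaction energy's shift; in eight pairs out of ten the change is 0.8 kcal/mol or less; a lower member can be named at B3LYP-D3(BJ)/def2-SVP in 145 pairs: at B3LYP-D3(BJ)/def2-TZVP the same member is lower in 117, the other in none, and the call is too close in 28; the pairs counted for the class include this pair.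

Given a further pair from this class, estimate the difference at B3LYP-D3(BJ)/def2-TZVP by the one at B3LYP-D3(BJ)/def2-SVP; eight times out of ten the two lie within 0.8 kcal/mol; the ranking is kept in 117 of 145 ranked pairs; single reaction energies are shifted more, but less than twice as much: 0.5 kcal/mol against 0.4 kcal/mol in the median; the accuracy of either level is not what these counts test.

Carried over unchanged, this pair's difference would be off by 0.7 kcal/mol, within the 0.8 kcal/mol allowed; and a ranking is possible at B3LYP-D3(BJ)/def2-SVP (the tert-butyl member lower) but not at B3LYP-D3(BJ)/def2-TZVP.

How often such an estimate holds was counted on some computed cases of the class; for further cases it may hold less often.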